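`O=[c:8]1[o:6][n:5][c:9](-[c:1]2ccccc2F)[o:4]1>>O=[C:8]=[O:6].Fc1cccc[c:1]1[N:5]=[C:9]=[O:4]`

`COc1cc[c:1](-[c:9]2[n:5][o:6][c:8](=O)[o:4]2)cc1>>COc1cc[c:1]([N:5]=[C:9]=[O:4])cc1.O=[C:8]=[O:6]`

As drawn, from left to right, either reaction is a loss of carbon dioxide from a dioxazolone to an isocyanate (the Lossen type).

Same in both reactions: a five-membered dioxazolone ring with an aryl group on it. The ring runs C8, O6, N5, C9, O4 and closes on C8. C8 carries the carbonyl oxygen outside the ring, and C9 carries the aryl group through its ring carbon C1. For the 2-fluorophenyl member and the 4-methoxyphenyl member alike, C1-N5 forms, C1-C9 breaks, N5-O6 breaks and C8-O4 breaks, while C9-O4 rises to a double bond and O6-C8 rises to a double bond. The aryl group therefore stands on N5 in the product. The one change is the substituent on that aryl ring. The 2-fluorophenyl member has a fluorine on the ring carbon next to the reacting atom C1. The 4-methoxyphenyl member has a methoxy group on the ring carbon across from C1, three ring bonds away. Products for both: carbon dioxide, made of C8, O6 and the carbonyl oxygen, and an aryl isocyanate with the chain N5, C9, O4. That isocyanate keeps the fluorine in the 2-fluorophenyl member and the methoxy group in the 4-methoxyphenyl member.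

For either member a barrier is the height above the reactant at its lowest located minimum; all barriers here come from one level, B3LYP-D3(BJ)/def2-SVP, in the gas phase; which barrier is the lower is said only for gaps over 1.0 kcal/mol; the geometries come from B3LYP-D3(BJ)/def2-SVP for both kinds of energy, the harmonic frequencies from the same level; for the free energies every molecule counts as an ideal gas at 1 atm and 298.15 K.

In electronic energy, the 2-fluorophenyl member has a barrier of 40.4 kcal/mol and the 4-methoxyphenyl member one of 41.5 kcal/mol; the 2-fluorophenyl member's is the lower by 1.1 kcal/mol.

In free energy the barrier is 36.1 kcal/mol for the 2-fluorophenyl member and 36.6 kcal/mol for the 4-methoxyphenyl member: the two lie 0.5 kcal/mol apart, too close to call.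

The 2-fluorophenyl member's barrier moves by -4.3 kcal/mol from electronic energy to free energy, the 4-methoxyphenyl member's by -4.9 kcal/mol; the gap between the two, counted as the 4-methoxyphenyl member's barrier less the 2-fluorophenyl member's, changes from +1.1 kcal/mol to +0.5 kcal/mol, by 0.6 kcal/mol.

For the 269 pairs counted in this class, which 190 reactions make up, barriers move by 4.3 kcal/mol in the median, gaps by 0.2 kcal/mol, each taken without its sign; in eight of ten pairs the gap moves by 0.5 kcal/mol at most; among the 63 pairs with a called gap in electronic energy the order is the same in free energy for 36, the other way round for none and too close to call for 27; this pair is among those counted.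

Should a further pair of this class come up, carry the gap over from electronic energy to free energy unchanged and allow 0.5 kcal/mol, which covers eight cases of ten; the barriers themselves move at least twice as far: 4.3 kcal/mol in the median against 0.2 kcal/mol; how true the harmonic treatment is lies outside these numbers.

This pair's gap moves by 0.6 kcal/mol, beyond the allowance of 0.5 kcal/mol; and the order that is called in electronic energy cannot be called in free energy.

How often such an estimate holds was counted on some computed cases of the class; for further cases it may hold less often.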